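`Fc1ccccc1[C:2]#[N+:1][S-:7].C/[CH:5]=[CH:8]\C=O`

Groups at the reacting atoms first, for later me. In one molecule, C2 carries a phenyl ring with a fluorine on the ring carbon next to the point of attachment; C2 is triply bonded to N1, which bears a formal plus charge and is tied to S7, which bears a formal minus charge: `Fc1ccccc1[C:2]#[N+:1][S-:7]`. In the other molecule, C5 carries a methyl group and one hydrogen, C8 carries an aldehyde group and one hydrogen, and a double bond joins the two carbons, with methyl and aldehyde drawn cis: `C/[CH:5]=[CH:8]\C=O`. The right side is one molecule: `C[C@@H:5]1[S:7][N:1]=[C:2](c2ccccc2F)[C@@H:8]1C=O`.

As drawn, from left to right, this step is a 1,3-dipolar cycloaddition of a nitrile sulfide to an alkene.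

New on the product side are two single bonds, C2-C8 and S7-C5. Nothing breaks outright; what is gone is bond multiplicity. C8-C5 drops to a single bond. C2-N1, triple on the left, stands as a double bond on the right. N1 and S7 carry no formal charge in the product. The two open molecules have become one ring of five members, in the order C5, S7, N1, C2, C8, with sulfur and nitrogen as neighbours. The methyl group on C5, the aldehyde group on C8 and the fluorinated phenyl ring on C2 are now substituents of that ring. C5 and C8 each appear in the product with a defined configuration.

The energies are electronic, in the gas phase; each reaction energy is taken between the separate, relaxed molecules of the two sides; one set of geometries, optimised at B3LYP-D3(BJ)/def2-SVP, serves both levels. This step's reaction energy reads -38.6 kcal/mol at B3LYP-D3(BJ)/def2-SVP and -48.2 kcal/mol at ωB97M-V/def2-TZVP; the shift is -9.6 kcal/mol. Over 792 counted steps of this class, the shift has its median at -7.6 kcal/mol; -9.4 kcal/mol to -6.3 kcal/mol holds eight of ten; this step, one of those counted, lies under that span. As to a further step of the class, take 7.6 kcal/mol off the value at B3LYP-D3(BJ)/def2-SVP, and the result estimates that step's reaction energy at ωB97M-V/def2-TZVP, allowing 1.8 kcal/mol, that span's farthest reach from its median; it is the shift's spread that the margin measures: how near either level comes to the true value is another matter. For this step the rule yields -38.6 kcal/mol less 7.6 kcal/mol, that is -46.2 kcal/mol, against -48.2 kcal/mol at ωB97M-V/def2-TZVP; the difference, 2.0 kcal/mol, is outside the margin.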